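`CC(C)/[CH:9]=[S+:5]/[O-:3].C[C:4](C)=[CH:2]C(F)(F)F>>CC(C)[C@@H:9]1[S:5][O:3][C:4](C)(C)[C@@H:2]1C(F)(F)F`

`CC(C)/[CH:9]=[S+:5]/[O-:3].C[C:4](C)=[CH:2]C=O>>CC(C)[C@@H:9]1[S:5][O:3][C:4](C)(C)[C@@H:2]1C=O`

Taken from left to right as drawn, the one reaction is a 1,3-dipolar cycloaddition of a sulfine (a thiocarbonyl oxide) to an alkene and so is the other.

Both reactions start from the same sulfine on the left-hand side: an isopropyl group on C9, a double bond from C9 to S5, and O3 on S5, with a positive charge drawn on S5 and a negative one on O3. The alkene in both has two methyl groups on C4 and a double bond from C4 to C2. On the right-hand side of each stands one molecule, a saturated five-membered ring that runs C9, S5, O3, C4, C2 and back to C9. Two bonds are new there: C9-C2 and O3-C4. No bond is gone outright. C9-S5 drops to a single bond, C2-C4 drops to a single bond, and the drawn charges on S5 and O3 are gone. The one group that changes sits on C2: a trifluoromethyl group in the trifluoromethyl member, a formyl group in the formyl member. On the left-hand side it hangs on an alkene carbon, C2, the partner of C4 in the double bond. On the right-hand side it hangs on the same atom, now a ring carbon with its new bond to C9. On both sides, then, the group stands directly on an atom whose bonds change.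

The four reaction energies are electronic energies, computed for the gas phase; a reaction energy is, for both members, the difference between the separate, relaxed molecules of the two sides, left-hand side subtracted from right-hand side; lower means further towards the negative; at 1.0 kcal/mol or less apart, two reaction energies are too close to call; at neither level is a structure relaxed again: reactants and products stand as optimised at B3LYP-D3(BJ)/def2-SVP.

Taken at B3LYP/def2-SVP, the reaction energy is -32.5 kcal/mol in the trifluoromethyl member's case and -28.9 kcal/mol in the formyl member's, so that the trifluoromethyl member lies 3.6 kcal/mol lower.

The reaction energies at B3LYP-D3(BJ)/def2-SVP are -44.5 kcal/mol (the trifluoromethyl member) and -40.2 kcal/mol (the formyl member): a difference of 4.3 kcal/mol, and the trifluoromethyl member lies lower.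

The formyl member's reaction energy less the trifluoromethyl member's equals the energy of an exchange on paper, in which the formyl member's reaction runs forwards and the trifluoromethyl member's backwards.

Between B3LYP/def2-SVP and B3LYP-D3(BJ)/def2-SVP the shifts in reaction energy are -12.0 kcal/mol for the trifluoromethyl member, -11.3 kcal/mol for the formyl member; with its sign, the difference is +3.6 kcal/mol before and +4.3 kcal/mol after the change, 0.7 kcal/mol apart.

The count for this class covers 480 pairs built from 376 reactions: the median sizes are 9.4 kcal/mol for the shift of a reaction energy and 0.5 kcal/mol for the change of a difference; in eight pairs out of ten the change stays at 1.2 kcal/mol or less; of 372 pairs with a lower member at B3LYP/def2-SVP, that member is still the lower at B3LYP-D3(BJ)/def2-SVP in 347, the other one in none, and the call is too close in 25; that count includes this pair.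

If the pair is a new one of this class, estimate the difference at B3LYP-D3(BJ)/def2-SVP by the one at B3LYP/def2-SVP; eight times out of ten the two lie within 1.2 kcal/mol; in 347 of the 372 ranked pairs the lower member stays the same; for a single reaction energy the median shift is 9.4 kcal/mol, two times the difference's 0.5 kcal/mol or more; the 1.2 kcal/mol reflects how the differences scatter, not how accurate either level is.

Carried over unchanged, this pair's difference would be off by 0.7 kcal/mol, within the 1.2 kcal/mol allowed; and the trifluoromethyl member keeps the lower reaction energy from B3LYP/def2-SVP to B3LYP-D3(BJ)/def2-SVP.

How often such an estimate holds was counted on some computed cases of the class; for further cases it may hold less often.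

A basis as small as def2-SVP describes oxidised sulfur poorly. On the same geometries the more reliable ωB97M-V/def2-TZVP gives reaction energies of -35.1 kcal/mol for the trifluoromethyl member and -34.8 kcal/mol for the formyl member. By those values the two reaction energies are too close to rank.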